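The diene `N#C[C:6]1=[CH:3]CC[CH:2]=[CH:8]1` is a six-membered ring whose conjugated carbons run C3, C6, C8, C2. C6 carries the cyano group, next to the terminus C3. The partner `[CH2:1]=[CH:5]C=O` has a methylene end, C1, and a carbon C5 that bears the aldehyde group.

Which bonds must change? C3-C5 forms and C2-C1 forms. C6-C8 rises to a double bond, while C3-C6, C8-C2 and C5-C1 each drop to a single bond. The product `N#CC1=C[C@H]2CC[C@@H]1[C@H](C=O)C2` is bicyclic, with the cyano group on the remaining double bond. The saddle point treated is the exo one with the s-cis form of the aldehyde partner, and its reacting atoms make a ring of six.

How high should the climb be? The forecaster reasoned that both partners are electron-poor, so that their frontier orbitals should lie further apart than in an activated pairing. It thought that this diene ring should also be less reactive than a smaller cyclic diene, and it expected an upward push on the barrier from both. For the reaction energy the forecaster argued that trading two pi bonds for two sigma bonds should release much energy, and that the bicyclic skeleton would take some of it back.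

A convention comes before any number: energies are given in electronic energy at ωB97M-V/def2-TZVP//B3LYP-D3(BJ)/def2-SVP in the gas phase, unless something else is named, and a barrier is counted from the separated molecules. For this saddle point the calculation gives a barrier of 18.1 kcal/mol in electronic energy above the separated molecules at ωB97M-V/def2-TZVP//B3LYP-D3(BJ)/def2-SVP in the gas phase. On the height of the climb, the blind forecast of 23.0 kcal/mol for the barrier in electronic energy above the separated molecules at ωB97M-V/def2-TZVP//B3LYP-D3(BJ)/def2-SVP in the gas phase lies 4.9 kcal/mol over the calculated value. The blind forecast of -30.0 kcal/mol for the reaction energy in electronic energy between the separate, relaxed molecules of the two sides at ωB97M-V/def2-TZVP//B3LYP-D3(BJ)/def2-SVP in the gas phase lies 8.2 kcal/mol over the calculated value.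

What does the kind of energy do to this number? With vibrations included, going from electronic energy to electronic energy with zero-point energy at B3LYP-D3(BJ)/def2-SVP in the gas phase raises the barrier, counted from the separated molecules, by 2.2 kcal/mol. For the thermal step, going from electronic energy to enthalpy at B3LYP-D3(BJ)/def2-SVP in the gas phase raises the barrier, counted from the separated molecules, by 1.3 kcal/mol. Next, going from electronic energy to free energy (harmonic, 1 atm) at B3LYP-D3(BJ)/def2-SVP in the gas phase raises the barrier, counted from the separated molecules, by 15.3 kcal/mol.

The treatment of low modes after Grimme places each vibration's entropy between that of a harmonic oscillator and that of a free rotor, closer to the rotor the softer the vibration, while zero-point energy and enthalpy stay harmonic. Handled this way, the same saddle point has a barrier of 33.8 kcal/mol in free energy (low modes after Grimme, 1 atm) above the separated molecules at ωB97M-V/def2-TZVP//B3LYP-D3(BJ)/def2-SVP in the gas phase. With the other standard state it has a barrier of 31.9 kcal/mol in free energy (low modes after Grimme, 1 M) above the separated molecules at ωB97M-V/def2-TZVP//B3LYP-D3(BJ)/def2-SVP in the gas phase.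

What do other levels give on the same geometries? Set side by side, keeping the structures of the saddle point and of the minima on both sides as B3LYP-D3(BJ)/def2-SVP gave them, the barrier in electronic energy above the separated molecules in the gas phase is 10.3 kcal/mol at B3LYP-D3(BJ)/def2-SVP, 10.0 kcal/mol at B3LYP-D3(BJ)/6-31G(d), 14.7 kcal/mol at B3LYP-D3(BJ)/def2-TZVP, 12.1 kcal/mol at PBE0-D3(BJ)/def2-TZVP and 18.1 kcal/mol at ωB97M-V/def2-TZVP.

What does a surrounding medium do? For the one solvent, going from the gas phase to the SMD (solvation model based on density) continuum model of toluene at B3LYP-D3(BJ)/def2-SVP, in electronic energy, raises the barrier, counted from the separated molecules, by 1.4 kcal/mol. For the other, going from the gas phase to the SMD (solvation model based on density) continuum model of acetonitrile at B3LYP-D3(BJ)/def2-SVP, in electronic energy, raises the barrier, counted from the separated molecules, by 1.2 kcal/mol.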